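Look at the reacting atoms, class, and begin with what sits on them. In `CC[C:1]#[N+:9][O-:2]` an ethyl group stands on C1, N9 is its neighbour, and O2 is the end atom. In `CCO[C:6]#[CH:8]` an ethoxy group stands on C6, while C8 carries a hydrogen. Now look at the product, `CCO[c:6]1[c:1](CC)[n:9][o:2][cH:8]1`. You can read off two new bonds, C1-C6 and O2-C8. The product ring has five atoms. As drawn, from left to right, this step is a 1,3-dipolar cycloaddition of a nitrile oxide to an alkyne.

So how high is the barrier of this step? And when you say "the barrier", which number do you mean? Which kind of energy are you quoting, and how far does the answer move when the level of theory changes?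

Let us fix our convention: energies are given in electronic energy at ωB97M-V/def2-TZVP//B3LYP-D3(BJ)/def2-SVP in the gas phase and a barrier is counted from the separated molecules, unless something else is named. On that footing, the calculation finds a barrier that comes to 15.0 kcal/mol above the separated molecules, in electronic energy at ωB97M-V/def2-TZVP//B3LYP-D3(BJ)/def2-SVP in the gas phase.

Now walk from the bare electronic energy through the other kinds, one at a time. What comes with the zero-point energy? You get a barrier that comes to 15.6 kcal/mol above the separated molecules, in electronic energy with zero-point energy at ωB97M-V/def2-TZVP//B3LYP-D3(BJ)/def2-SVP in the gas phase. Next stands a barrier that comes to 15.1 kcal/mol above the separated molecules, in enthalpy at ωB97M-V/def2-TZVP//B3LYP-D3(BJ)/def2-SVP in the gas phase. And the free energy? Here the step has a barrier that comes to 27.8 kcal/mol above the separated molecules, in free energy (harmonic, 1 atm) at ωB97M-V/def2-TZVP//B3LYP-D3(BJ)/def2-SVP in the gas phase. Treat the low modes differently and you read a barrier that comes to 28.5 kcal/mol above the separated molecules, in free energy (low modes after Grimme, 1 atm) at ωB97M-V/def2-TZVP//B3LYP-D3(BJ)/def2-SVP in the gas phase.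

One more choice remains. The standard state of a free energy is the fixed pressure or concentration at which each species is taken to be present, and for dissolved species it is a concentration. Change it, and the harmonic treatment shows a barrier that comes to 25.9 kcal/mol above the separated molecules, in free energy (harmonic, 1 M) at ωB97M-V/def2-TZVP//B3LYP-D3(BJ)/def2-SVP in the gas phase. The low-mode treatment shows a barrier that comes to 26.6 kcal/mol above the separated molecules, in free energy (low modes after Grimme, 1 M) at ωB97M-V/def2-TZVP//B3LYP-D3(BJ)/def2-SVP in the gas phase. And where the geometries themselves were optimised? There, going from electronic energy to free energy (harmonic, 1 atm) at B3LYP-D3(BJ)/def2-SVP in the gas phase raises the barrier, counted from the separated molecules, by 12.8 kcal/mol.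

Now keep the geometries and change the level. Set side by side, the barrier in electronic energy above the separated molecules in the gas phase, always with the saddle point and the minima on both sides as optimised at B3LYP-D3(BJ)/def2-SVP, comes to 10.4 kcal/mol at B3LYP-D3(BJ)/def2-SVP, 14.7 kcal/mol at B3LYP/6-31G(d), 16.2 kcal/mol at M06-2X/6-311+G(d,p), 14.3 kcal/mol at ωB97X-D/def2-SVP and 15.0 kcal/mol at ωB97M-V/def2-TZVP. Each of these levels has its own shift against the level of the geometries, so take them one at a time. For the first, from B3LYP-D3(BJ)/def2-SVP to B3LYP/6-31G(d)//B3LYP-D3(BJ)/def2-SVP the barrier, counted from the separated molecules, rises by 4.3 kcal/mol; both barriers are in electronic energy in the gas phase. For the second, from B3LYP-D3(BJ)/def2-SVP to M06-2X/6-311+G(d,p)//B3LYP-D3(BJ)/def2-SVP the barrier, counted from the separated molecules, rises by 5.8 kcal/mol; both barriers are in electronic energy in the gas phase. For the third, from B3LYP-D3(BJ)/def2-SVP to ωB97X-D/def2-SVP//B3LYP-D3(BJ)/def2-SVP the barrier, counted from the separated molecules, rises by 3.9 kcal/mol; both barriers are in electronic energy in the gas phase.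

Where does the step lead? The path has a reaction energy that comes to -77.9 kcal/mol between the minima at the two ends of the path, in electronic energy at B3LYP-D3(BJ)/def2-SVP in the gas phase. It also has a reaction energy that comes to -81.6 kcal/mol between the minima at the two ends of the path, in electronic energy at ωB97M-V/def2-TZVP//B3LYP-D3(BJ)/def2-SVP in the gas phase.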